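Stand with me at the reactant end of the path and read the reaction as drawn: `CCC[C:9]1([N+:5](=[O:3])[O-:8])CCC[CH2:2]1>>CCC[C:9]1=[CH:2]CCC1.[N:5](=[O:3])[OH:8]`.

The step drawn here, read from left to right, is a five-centre loss of nitrous acid from a nitroalkane.

Take the left side, `CCC[C:9]1([N+:5](=[O:3])[O-:8])CCC[CH2:2]1`. You have a five-membered ring in which C9 carries a propyl chain and a nitro group, the nitro group bonded through C9-N5. N5 bears a formal positive charge, O8 a formal negative charge, and O3 stands double-bonded to N5. Next to C9 in the ring sits C2, and one of its hydrogens is H2.

Now the right side: you find the ring again, with a double bond, `CCC[C:9]1=[CH:2]CCC1`, and nitrous acid, `[O:3]=[N:5][OH:8]`. C9 and C2 are the two ring atoms of the new double bond, and the propyl chain stays on C9. In the nitrous acid, O8 holds the former H2 and O3 is double-bonded to N5. Compare the two sides: H2 goes from C2 to O8. Read off the drawing, H2-O8 forms, H2-C2 breaks, C9-N5 breaks, and C2-C9 rises to a double bond. Two matters stay open for you: where the transition state lies, and in what order these bonds change.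

You need two conventions for what comes. Here, the level is B3LYP-D3(BJ)/def2-SVP in the gas phase, the energies are given in electronic energy and a barrier is counted from the minimum at the reactant end of the path, unless something else is named. Also, by bond order is meant the Wiberg bond order in the IAO basis.

Now walk along the path with me. Keep your eye on H2 and on C9-N5. At 50% of the stretch of the path in which the bonds change, the electronic energy at B3LYP-D3(BJ)/def2-SVP in the gas phase is 26.8 kcal/mol above the minimum at the reactant end of the path, with H2-O8 at 1.82 Å (bond order 0.07), H2-C2 at 1.11 Å (0.84), C9-N5 at 2.16 Å (0.44).

Where does the transition state lie? The transition state comes at 81% of the stretch of the path in which the bonds change.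

How far have the forming and breaking bonds come at that point? The three forming and breaking bonds have made 62% of their change in bond order at the transition state, on average: by that measure (under 40% early, over 60% late) it is late; where it lies on the way, in per cent of the stretch, is another measure.

How high is it? In the calculation, the climb comes out as a 40.0 kcal/mol barrier in electronic energy above the minimum at the reactant end of the path at B3LYP-D3(BJ)/def2-SVP in the gas phase. Beside it stands a 42.9 kcal/mol barrier in electronic energy above the minimum at the reactant end of the path at ωB97M-V/def2-TZVP//B3LYP-D3(BJ)/def2-SVP in the gas phase.

And do H2-C2 and H2-O8 change together, or one after the other? Along the path H2-C2 and H2-O8 change together.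

Where does C9-N5 stand at the transition state? At the transition state, H2-O8 is less advanced than C9-N5, and C9-N5 is further along than H2-C2 at the transition state.

At what point of the stretch is each bond half changed? C9-N5 is half changed at 55% of the stretch of the path in which the bonds change, H2-C2 is half changed at 80% of that stretch, and H2-O8 is half changed at 81% of that stretch.

Now return to H2, between C2 and O8. At 97% of the stretch of the path in which the bonds change, the electronic energy at B3LYP-D3(BJ)/def2-SVP in the gas phase is 30.2 kcal/mol above the minimum at the reactant end of the path, with H2-O8 at 1.00 Å (bond order 0.72), H2-C2 at 1.75 Å (0.10), C9-N5 at 2.39 Å (0.05).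

The path goes on beyond the point at 97% of that stretch: the energy there is still 13.6 kcal/mol above the minimum at the product end of the path. The calculation gives a reaction energy of 16.6 kcal/mol in electronic energy between the minima at the two ends of the path at B3LYP-D3(BJ)/def2-SVP in the gas phase.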